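Bromine sits on the carbon end of the dipole and an acetyl group on one alkene carbon of the quinone in `Br[C:1]#[N+:9][O-:2].CC(=O)[C:8]1=[CH:4]C(=O)C=CC1=O>>CC(=O)[C@@:8]12C(=O)C=CC(=O)[C@@H:4]1[O:2][N:9]=[C:1]2Br`. As drawn, from left to right, this step is a 1,3-dipolar cycloaddition of a nitrile oxide to an alkene. The nitrile oxide is `Br[C:1]#[N+:9][O-:2]`, an unbranched chain of C1, N9 and O2 with bromine on C1, a triple bond between C1 and N9, and formal charges of plus one on N9 and minus one on O2. The alkene partner is `CC(=O)[C:8]1=[CH:4]C(=O)C=CC1=O`, a six-membered carbon ring with two ketone groups opposite each other and two ring double bonds. The reacting double bond is C8-C4. C8 bears the acetyl group and is joined to one ring ketone carbon; C4 bears a hydrogen and is joined to the other ring ketone carbon. Each reacting alkene carbon thus stands next to a ring ketone group. Two bonds form: C1-C8 joins the carbon end of the dipole to the acetyl-bearing ring carbon, and O2-C4 joins the oxygen end to the ring carbon that bears hydrogen. In the same step C1-N9 drops to a double bond and C8-C4 drops to a single bond. The product has a new ring through C1, N9, O2, C4 and C8, fused to the six-membered carbon ring at C8-C4, and it is drawn with no formal charges. C1 bears bromine, C8 bears the acetyl group and C1, and C4 bears hydrogen and O2. Counted from the complex of the two partners: electronic energies, gas phase, geometries from B3LYP-D3(BJ)/def2-SVP throughout. From the separated molecules this step's barrier at B3LYP-D3(BJ)/def2-SVP reads 1.1 kcal/mol; they first bind to a complex 8.6 kcal/mol below them, and from that complex the barriers here are counted. Keep basis-set superposition in mind: with a double-zeta basis, partners that sit close use each other's basis functions, so the complex and the saddle point both come out a few kcal/mol too low relative to the separated molecules. 9.7 kcal/mol at B3LYP-D3(BJ)/def2-SVP, 11.8 kcal/mol at ωB97M-V/def2-TZVP: this step's barrier moves by +2.1 kcal/mol between the two. Eight of ten of the 1,474 steps of its class computed alike show a move between +1.7 kcal/mol and +3.5 kcal/mol, with a median of +2.7 kcal/mol: this step lies inside that span. Add the class's median to a barrier at B3LYP-D3(BJ)/def2-SVP: in eight of ten or more of these steps the sum lay within 1.0 kcal/mol of the barrier at ωB97M-V/def2-TZVP; on a next step of the class allow for as much. On this step itself 9.7 kcal/mol with the median added gives 12.4 kcal/mol, 0.6 kcal/mol from the 11.8 kcal/mol at ωB97M-V/def2-TZVP: within that allowance; with nothing added the two barriers lie 2.1 kcal/mol apart; this step is itself among the 1,474 steps counted.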